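`C[C:7](=[CH2:9])[CH-:1][N+:5](C1OCCO1)=[CH2:2]`

In this drawing, the two methylene ends, C2 and C9, carry only hydrogens, C7 next to C9 bears a methyl group, and N5 next to C2 bears a saturated five-membered ring with two oxygens, attached through the carbon between those oxygens: `C[C:7](=[CH2:9])[CH-:1][N+:5](C1OCCO1)=[CH2:2]>>C[C:7]1=[CH:1][N:5](C2OCCO2)[CH2:2][CH2:9]1`. As drawn, from left to right, this step is a 1,5-electrocyclisation of a C-vinyl azomethine ylide. The reactant is uncharged overall, with a formal negative charge on C1 and a formal positive charge on N5. Its chain runs from C9, double-bonded to C7, through C1 to N5, which is double-bonded to C2. The product is an uncharged cyclic enamine, with a five-membered ring made up of C7, C1, N5, C2 and C9. C2-C9 forms as the new bond, and the drawing shows no bond lost outright. C1-C7 rises to a double bond. C7-C9 drops to a single bond, and N5-C2 drops to a single bond. On the product side, C1 and N5 have no formal charge, and N5 has three single bonds. C2 and C9 are now neighbouring ring methylene groups, and the methyl-bearing C7 is an alkene carbon of the ring.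

By reaction energy is meant the difference between the reactant and the product, each at its lowest located minimum; both levels are run on one set of geometries, from B3LYP-D3(BJ)/def2-SVP; all energies are electronic energies in the gas phase. This step's reaction energy reads -43.0 kcal/mol at B3LYP-D3(BJ)/def2-SVP and -40.6 kcal/mol at B3LYP-D3(BJ)/def2-TZVP; the shift is +2.4 kcal/mol. In this class, with 124 steps counted, shifts run from +2.3 kcal/mol to +3.9 kcal/mol in eight cases of ten, with a median of +2.9 kcal/mol; this step is among those counted and lies inside that span. On a further step of the class, the reaction energy at B3LYP-D3(BJ)/def2-TZVP is estimated as the one at B3LYP-D3(BJ)/def2-SVP plus 2.9 kcal/mol; the margin is 1.0 kcal/mol (how far the span above reaches from its median); that margin is on the change of level alone. On this step: -43.0 kcal/mol plus 2.9 kcal/mol gives -40.1 kcal/mol; the calculation at B3LYP-D3(BJ)/def2-TZVP has -40.6 kcal/mol, a gap of 0.5 kcal/mol, inside the margin.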